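Notes to self on one step, drawn in full: `COc1ccc([C:6](=[O:1])[CH:7]=[C:10]=[O:4])cc1.FC(F)(F)[CH:9]=[O:8]>>COc1ccc([C:6]2=[CH:7][C:10](=[O:4])[O:8][C@@H:9](C(F)(F)F)[O:1]2)cc1`.

At first sight the forecaster pictured a four-atom unit running from O1 through C6 and C7 to C10, with the aldehyde double bond as the two-atom component. The step drawn here, read from left to right, is a [4+2] cycloaddition of an alpha-oxoketene with a carbonyl compound to a 1,3-dioxin-4-one. Partner A is `COc1ccc([C:6](=[O:1])[CH:7]=[C:10]=[O:4])cc1`, which bears O1, O4, C6, C7 and C10, and partner B is `[O:8]=[CH:9]C(F)(F)F`, which bears O8 and C9. Reading the drawing: O1-C9 and C10-O8 are the two bonds that form. The product has a six-membered ring. The drawing puts the trifluoromethyl group on C9 and the para-methoxyphenyl group on C6.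

Back to the forecast. The forecaster reasoned that O8 would push an in-plane lone pair into the empty in-plane orbital at C10, while O1 would deliver an out-of-plane lone pair to C9 (a mistake about O1, whose lone pairs lie in the plane of its carbonyl group). The forecaster argued that orbitals aligned this way would call for mild distortion and would keep the barrier down. The para-methoxyphenyl group should donate into the ketene and temper C10, raising the barrier slightly. The trifluoromethyl group should make C9 strongly electrophilic and pull O1 in, but it should also drain electron density from O8. The forecaster expected C10-O8 to be the more developed of the two new bonds, with O1-C9 still long. The forecaster judged the transition state early because both new bonds would still be far from their final lengths.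

Now the calculation, geometry to start with. The optimised saddle point has O1-C9 at 2.04 Å at the transition state. The forecast of 2.10 Å for O1-C9 is 0.06 Å longer than the calculated value and counts as a hit. The other new bond comes out as C10-O8 at 2.19 Å. The forecast of 1.85 Å for C10-O8 is 0.34 Å shorter than the calculated value. For scale, the product end of the path has O1-C9 at 1.41 Å at the product end of the path and C10-O8 at 1.40 Å.

Lengths alone are awkward to compare across different bonds, so bond orders come next. Bond orders are Wiberg bond orders in the IAO basis, at B3LYP-D3(BJ)/def2-SVP. The new bonds appear as O1-C9 with a bond order of 0.24 at the transition state and C10-O8 with a bond order of 0.15. Around the ring being built, the calculation has C6-C7 with a bond order of 1.18, O1-C6 with a bond order of 1.56 and C7-C10 with a bond order of 1.49. On the aldehyde side there is C9-O8 with a bond order of 1.70, and the ketene end shows C10-O4 with a bond order of 2.09.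

How far have the new bonds come? O1-C9 stands at 22% of its change in bond order, and C10-O8 stands at 15% of its change in bond order. The forecast that C10-O8 would be the more developed of the two new bonds does not hold. The two forming bonds have made 19% of their change in bond order on average. Where on the path does that put the transition state? The blind forecast that the transition state would be early holds: this is an early transition state. As for the overall shape, the path runs in two stages through a single transition state, with no minimum between them.

Next, the orbitals of the two molecules. Partner A has the HOMO of partner A at -6.5 eV at B3LYP-D3(BJ)/def2-SVP and the LUMO of partner A at -1.6 eV at B3LYP-D3(BJ)/def2-SVP. Partner B has the HOMO of partner B at -8.3 eV at B3LYP-D3(BJ)/def2-SVP and the LUMO of partner B at -2.2 eV at B3LYP-D3(BJ)/def2-SVP. Which direction of donation has the narrower gap? The gap from the HOMO of partner B to the LUMO of partner A at B3LYP-D3(BJ)/def2-SVP, 6.7 eV, is larger than the gap from the HOMO of partner A to the LUMO of partner B at B3LYP-D3(BJ)/def2-SVP, 4.3 eV.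

Energies now. Energies are given in electronic energy at ωB97X-D/def2-SVP//B3LYP-D3(BJ)/def2-SVP in the gas phase, unless something else is named, and a barrier is counted from the separated molecules. What does it cost to bend each molecule into its saddle-point shape? The electronic distortion energy of partner B at B3LYP-D3(BJ)/def2-SVP in the gas phase, 3.7 kcal/mol, is smaller than that of partner A, 9.4 kcal/mol. Set against that cost stands an electronic interaction energy of -17.2 kcal/mol between the two distorted partners at the transition state at B3LYP-D3(BJ)/def2-SVP in the gas phase. Over the whole step, from one side of the arrow to the other, the calculation has a -39.3 kcal/mol reaction energy in electronic energy between the separate, relaxed molecules of the two sides at ωB97X-D/def2-SVP//B3LYP-D3(BJ)/def2-SVP in the gas phase.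

Last question: how high is the pass? Starting from the complex, the climb comes to an 8.4 kcal/mol barrier in electronic energy above the complex of the two partners at ωB97X-D/def2-SVP//B3LYP-D3(BJ)/def2-SVP in the gas phase. Starting from the separated molecules, the saddle point stands at a -0.1 kcal/mol barrier in electronic energy above the separated molecules at ωB97X-D/def2-SVP//B3LYP-D3(BJ)/def2-SVP in the gas phase. Keep basis-set superposition in mind: with a double-zeta basis, partners that sit close use each other's basis functions, so the complex and the saddle point both come out a few kcal/mol too low relative to the separated molecules. The blind forecast of 9.0 kcal/mol for the barrier in electronic energy above the separated molecules at ωB97X-D/def2-SVP//B3LYP-D3(BJ)/def2-SVP in the gas phase lies 9.1 kcal/mol over the calculated value.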